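`C[C:8]#[N+:2][S-:3].CC(C)(C)[C:6]#[CH:7]`

Which bonds change when these two molecules meet, and what does the calculation have to say about the barrier of that step?

A methyl group sits on C8 and a tert-butyl group on C6, while C7 carries a hydrogen and S3 carries no substituent, in the reaction as drawn: `C[C:8]#[N+:2][S-:3].CC(C)(C)[C:6]#[CH:7]>>CC(C)(C)[c:6]1[c:8](C)[n:2][s:3][cH:7]1`. The step drawn here, read from left to right, is a 1,3-dipolar cycloaddition of a nitrile sulfide to an alkyne. The nitrile sulfide `C[C:8]#[N+:2][S-:3]` is an open chain in which C8 is triply bonded to N2, with a positive formal charge on N2 and a negative formal charge on S3. The alkyne `[CH:7]#[C:6]C(C)(C)C` is a terminal one, with C6 and C7 joined by a triple bond. Two bonds form: C8-C6 links the two substituted carbons, and S3-C7 links the sulfur to the terminal alkyne carbon. The product `C[c:8]1[n:2][s:3][cH:7][c:6]1C(C)(C)C` is an isothiazole, a neutral five-membered ring of three carbons, one nitrogen and one sulfur. The triple bonds C8-N2 and C6-C7 of the reactants are ring bonds there.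

Every barrier is taken from the separated molecules; the level is B3LYP-D3(BJ)/def2-SVP throughout, and the kind of energy is electronic; no structure was relaxed in a solvent model: each such model acts on the gas-phase geometries as they are. This step's barrier stands at 12.2 kcal/mol in the gas phase and at 16.2 kcal/mol in a conductor-like polarizable continuum model of acetonitrile: a change of +4.0 kcal/mol. With 413 steps of this class counted, the median shift of the barrier is +2.5 kcal/mol; eight of ten lie between +1.9 kcal/mol and +3.8 kcal/mol; this step, itself counted, lies above that span. With a further step of the class in view, the class's rule gives that step's barrier in the conductor-like model of acetonitrile as the one in the gas phase plus 2.5 kcal/mol; the margin that goes with the estimate is 1.3 kcal/mol, the span's greatest distance from the median; no error of a continuum model is in that margin, only the spread of the shift; at 1.3 kcal/mol the margin is over half of the median's 2.5 kcal/mol: the rule says which way the barrier shifts rather than how far. Carried out on this step, the rule gives 12.2 kcal/mol plus 2.5 kcal/mol, that is 14.7 kcal/mol, and the calculation in the conductor-like model of acetonitrile has 16.2 kcal/mol, so that 1.5 kcal/mol lies between the two, outside the margin; with nothing added the gap would be 4.0 kcal/mol.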